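Bonds to make and break in `C1CC1[N+:8](=[CH2:9])[O-:4].CCC[C:7]#[N:3]>>CCC[C:7]1=[N:3][CH2:9][N:8](C2CC2)[O:4]1`: C9-N3 and O4-C7 are made, and one bond each is given up from the double C9-N8 and the triple N3-C7. As drawn, from left to right, this step is a 1,3-dipolar cycloaddition of a nitrone to a nitrile. The nitrone is `[CH2:9]=[N+:8]([O-:4])C1CC1`, a chain of three reacting atoms: C9 is a methylene carbon doubly bonded to N8, and O4 is singly bonded to N8. N8 carries the formal plus charge and O4 the formal minus charge, and a cyclopropyl ring sits on N8 as its third substituent. The nitrile is `CCC[C:7]#[N:3]`: C7 bears a propyl chain and is triply bonded to N3, the terminal atom of the molecule. At the saddle point the reacting atoms C9, N8, O4, C7 and N3 form a ring of five atoms. New in the product `CCC[C:7]1=[N:3][CH2:9][N:8](C2CC2)[O:4]1` is a five-membered ring closed by the two made bonds, and both formal charges are gone: N8 is a neutral nitrogen bearing the cyclopropyl ring, C7 bears the propyl chain, O4 and a double bond to N3, and C9 is a methylene carbon between N3 and N8.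
In this class two molecules meet at the saddle point; level, geometries and harmonic frequencies: B3LYP-D3(BJ)/def2-SVP; ideal gases, 298.15 K, 1 atm each; barriers count from the separated molecules. From electronic to Gibbs free energy a barrier adds three changes: zero-point energy, thermal enthalpy, and entropy times minus the temperature. This step's barrier goes from 13.6 kcal/mol in electronic energy to 27.1 kcal/mol in free energy: by +13.5 kcal/mol. The entropy term alone comes to +12.6 kcal/mol: at the saddle point two molecules move as one unit, and free motion has turned into vibration. Among 55 steps of this class the correction runs from +13.5 kcal/mol to +14.8 kcal/mol in four cases of five, with +14.1 kcal/mol as its median; the step told here lies at the lower end of that range. With 14.1 kcal/mol added, the electronic barrier met the barrier in free energy within 0.7 kcal/mol in at least four of five counted steps; the same serves for a further step of the class. This step's own sum, 27.7 kcal/mol, misses the computed 27.1 kcal/mol by 0.6 kcal/mol: inside the margin.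

How often such an estimate holds was counted on some computed cases of the class; for further cases it may hold less often.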